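`C#[C:8][CH:1](C)[NH:9][C:2](C)=O`

Question: what does a second methyl group on C1 do to the barrier of this four-centre fragmentation, and what differs at the two transition states?

The structures come first. In the hydrogen member, `C#[C:8][CH:1](C)[NH:9][C:2](C)=O`, C1 carries a hydrogen, a methyl group, the alkynyl carbon C8 and the amide nitrogen N9. N9 is bonded to the carbonyl carbon C2. In the methyl member, `C#[C:8][C:1](C)(C)[NH:9][C:2](C)=O`, the hydrogen on C1 is replaced by a second methyl group, and nothing else is altered. The varied group therefore sits directly on a reacting atom. Between reactant and products C1-C8 breaks, N9-C2 breaks and C2-C8 forms, while C1-N9 rises to a double bond. The products are an imine, `[H]/[N:9]=[CH:1]/C` or `C[C:1](C)=[NH:9]`, and the same ynone `C#[C:8][C:2](C)=O` in both cases. The reacting atoms C1, C8, C2 and N9 form a ring of four atoms at the transition state.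

The forecaster reasoned that the alkynyl group carries its electron pair toward the carbonyl carbon, and that C1 is left with a developing electron deficiency. A second alkyl group on such a centre should stabilise the transition state by donation. The forecaster argued that two methyl groups compress the angles at C1, and that the alkynyl arm would then sit close to the amide carbon in the reactant. It also expected the more substituted imine to be the more stabilised product, with a share of that felt at the transition state. The forecaster expected the methyl member to have the lower barrier, by a small margin.

For what follows, energies are given in electronic energy at B3LYP-D3/TZVP in the gas phase, unless something else is named, and a barrier is counted from the reactant as the data set optimised it on its own. The energies are the RGD1 data set's own, at B3LYP-D3/TZVP; the set assigned each saddle point to its reaction with a trained classifier and reports no path followed from any of them at a DFT level; bond orders and charges are ours, at B3LYP-D3(BJ)/def2-SVP on the data set's geometries. On which member it is: the blind forecast that the methyl member would have the lower barrier holds: the barrier in electronic energy at B3LYP-D3/TZVP in the gas phase (above the reactant as the data set optimised it on its own) for the methyl member, 81.3 kcal/mol, is lower than that for the hydrogen member, 87.7 kcal/mol. From one member to the other, the barrier in electronic energy at B3LYP-D3/TZVP in the gas phase (above the reactant as the data set optimised it on its own) of the methyl member lies 6.4 kcal/mol below that of the hydrogen member. As to the size of the gap, the blind forecast of 3.0 kcal/mol for the gap by which the methyl member would lie below the other, both barriers taken in electronic energy at B3LYP-D3/TZVP in the gas phase (above the reactant as the data set optimised it on its own), came out 3.4 kcal/mol too small.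

Now the two saddle points, bond by bond; bond orders are Wiberg bond orders in the IAO basis, at B3LYP-D3(BJ)/def2-SVP on the data set's geometries. The changed group stands on C1. The bond to ask about at once is C1-C8: the share of its change in bond order that C1-C8 has made at the transition state of the methyl member, 70%, is larger than that at the transition state of the hydrogen member, 64%. The new bond C2-C8 shares the migrating carbon, and here C2-C8 has made 56% of its change in bond order at the transition state of the hydrogen member, whereas C2-C8 has made 51% of its change in bond order at the transition state of the methyl member. The amide bond N9-C2 remains: the share of its change in bond order that N9-C2 has made at the transition state of the hydrogen member, 48%, is larger than that at the transition state of the methyl member, 33%. Within the methyl member, C1-C8 is further along than N9-C2 at the transition state of the methyl member, and at the transition state of the methyl member, C2-C8 is further along than N9-C2. On how evenly the three bonds change, the synchronicity at the transition state of the hydrogen member, 0.93, is larger than that at the transition state of the methyl member, 0.82. Averaged over the bonds, the mean share of their change in bond order that the three forming and breaking bonds have made at the transition state of the hydrogen member, 56%, and that at the transition state of the methyl member, 51%, are about the same, and the transition state is central in both members. For the product side, the calculation finds that the reaction energy in electronic energy at B3LYP-D3/TZVP in the gas phase (between the molecules of the two sides, each as the data set optimised it on its own) for the methyl member, 28.2 kcal/mol, is lower than that for the hydrogen member, 33.4 kcal/mol.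

Which share of bond change goes with the barrier in this pair? In this pair the lower barrier in electronic energy at B3LYP-D3/TZVP in the gas phase goes with the smaller share of its change in bond order that N9-C2 has made at the transition state.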